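Study notes, starting from the drawing, for when I come back to this. The left partner is `COC[C:9]#[N+:5][S-:4]`. C9 carries a methoxymethyl group, so the ether oxygen sits two bonds away from C9. N5 stands between C9 and S4 and holds the formal plus charge. S4, at the end of the chain, holds the formal minus charge and has no other substituent. The right partner is `CC(C)(C)[C:3]#[CH:6]`. C3 carries the tert-butyl group, and C6 is the terminal alkyne carbon with one hydrogen on it.

The whole change as drawn: `COC[C:9]#[N+:5][S-:4].CC(C)(C)[C:3]#[CH:6]>>COC[c:9]1[n:5][s:4][cH:6][c:3]1C(C)(C)C`. As drawn, from left to right, this step is a 1,3-dipolar cycloaddition of a nitrile sulfide to an alkyne.

Reading across the arrow, two bonds form: C9-C3 and S4-C6. C9 pairs with the carbon that bears the tert-butyl group, and S4 pairs with the carbon that bears the hydrogen. C9-N5 is drawn triple on the left and as a ring bond on the right, and C3-C6 is drawn likewise. N5 and S4 stay bonded to each other. The product holds a five-membered ring. In it the methoxymethyl group and the tert-butyl group stand on neighbouring carbons, and the ring hydrogen stands on the carbon next to sulfur.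

Two conventions for these notes. Energies: barriers are counted from the complex of the two partners; unless something else is named they are given in electronic energy, in the gas phase, at B3LYP-D3(BJ)/def2-SVP. Bonds: by bond order is meant the Wiberg bond order in the IAO basis, by charge the IAO charge.

With those in place, where along the path does the transition state lie? The transition state lies at 25% of the stretch of the path in which the bonds change. Judged by how far the bond changes have come, the transition state is early. Atoms to watch next: C9 and C3, S4 and C6. At 25% of the stretch of the path in which the bonds change the electronic energy at B3LYP-D3(BJ)/def2-SVP in the gas phase is 17.1 kcal/mol above the complex of the two partners, with C9-C3 at 2.43 Å (bond order 0.23), S4-C6 at 2.65 Å (0.25).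

How high is the barrier? The calculation gives a barrier of 17.1 kcal/mol in electronic energy above the complex of the two partners at B3LYP-D3(BJ)/def2-SVP in the gas phase. Beside it the calculation also gives a barrier of 20.6 kcal/mol in electronic energy above the complex of the two partners at ωB97M-V/def2-TZVP//B3LYP-D3(BJ)/def2-SVP in the gas phase. The path runs in one stage.

What lengths and bond orders do C9-C3 and S4-C6 reach toward the close of the stretch? At 97% of the stretch of the path in which the bonds change the electronic energy at B3LYP-D3(BJ)/def2-SVP in the gas phase is 56.4 kcal/mol below the complex of the two partners, with C9-C3 at 1.51 Å (bond order 1.15), S4-C6 at 1.87 Å (1.11). The point at 97% of that stretch is not the path's end: its energy stands 16.6 kcal/mol above the minimum at the product end of the path. The step has a reaction energy in electronic energy between the minima at the two ends of the path at B3LYP-D3(BJ)/def2-SVP in the gas phase that comes to -73.0 kcal/mol.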